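`C[C:3](=[CH2:4])[CH2:9][B-:5](F)(F)[N+:6](C)=[CH2:1]>>C[C:3]([CH2:4][CH2:1][N:6](C)[B:5](F)F)=[CH2:9]`

`C[N+:6]([B-:5](F)(F)[CH2:9][C:3](c1c(F)c(F)c(F)c(F)c1F)=[CH2:4])=[CH2:1]>>C[N:6]([B:5](F)F)[CH2:1][CH2:4][C:3](c1c(F)c(F)c(F)c(F)c1F)=[CH2:9]`

Each of the two reactions drawn here, read from left to right, is a transfer of the allyl group from boron to the imine carbon within the adduct of an allylborane with an imine, over a ring of six, giving an aminoborane.

The methyl member carries a methyl group on C3; the pentafluorophenyl member carries a pentafluorophenyl group there, a benzene ring with fluorine on all five of its free positions. That is the one change between the two drawings. In both starting molecules, the boron atom B5 holds two fluorines and the allyl chain, which it binds through the methylene carbon C9. C9 is joined to C3, and C3 is double-bonded to the methylene end C4. B5 is also bonded to the nitrogen N6, which carries a methyl group and a double bond to the methylene carbon C1. As drawn, B5 has a formal negative charge and N6 a formal positive one.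

In both members, the carbon-carbon bond C4-C1 forms and C9-B5 breaks. The allyl chain ends up attached through C4, its other end. C3-C9 rises to a double bond, C4-C3 drops to a single bond, and N6-C1 drops to a single bond. C3 keeps its three neighbours, the changed group among them, and it stands next to both C4 and C9, the two carbons where a bond is made or lost.

The products are uncharged aminoboranes. N6 holds its methyl group, the boron with its two fluorines, and the new chain running from C1 through C4 to C3. A terminal double bond joins C3 to C9, and the methyl or pentafluorophenyl group stays on C3.

Both kinds of energy rest on the geometries computed at B3LYP-D3(BJ)/def2-SVP, and the harmonic frequencies are computed there too; which barrier is the lower is said only for gaps over 1.0 kcal/mol; both members' barriers are counted from the reactant at its lowest located minimum; all barriers here come from one level, B3LYP-D3(BJ)/def2-SVP, in the gas phase; a free energy here means 298.15 K and an ideal gas at 1 atm for every molecule.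

The methyl member's barrier stands at 4.0 kcal/mol and the pentafluorophenyl member's at 7.1 kcal/mol in electronic energy: the methyl member has the lower barrier, by 3.1 kcal/mol.

The methyl member comes to a barrier of 5.2 kcal/mol in free energy, the pentafluorophenyl member to one of 8.6 kcal/mol; the gap is 3.4 kcal/mol, and the lower barrier is the methyl member's.

The methyl member's barrier moves by +1.2 kcal/mol from electronic energy to free energy, the pentafluorophenyl member's by +1.5 kcal/mol; the pentafluorophenyl member's barrier less the methyl member's makes a gap of +3.1 kcal/mol before the change and of +3.4 kcal/mol after, a move of 0.3 kcal/mol.

Across 101 counted pairs of 97 reactions in this class, the median size of a barrier's move is 1.6 kcal/mol, that of a gap's move 0.3 kcal/mol; 0.7 kcal/mol or less is the move of eight gaps in ten; 71 of the pairs have a gap that is called in electronic energy: in free energy the order is kept in 64 of these, turned round in none and too close to call in 7; this pair is among those counted.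

For a further pair of this class, the gap in electronic energy carries over to free energy as it is, within 0.7 kcal/mol in eight cases of ten; a single barrier is another matter: its median move, 1.6 kcal/mol, is at least twice the gap's, 0.3 kcal/mol; what is counted is what the change of the kind of energy does to a pair's gap, not the error of the harmonic treatment.

With 0.3 kcal/mol, the move of this pair's gap lies within the allowance of 0.7 kcal/mol; and the order stands: the lower barrier is the methyl member's in electronic energy and in free energy.

How often such an estimate holds was counted on some computed cases of the class; for further cases it may hold less often.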